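`CC(=O)[CH:2]=[N+:5]=[N-:3].CC(C)[C:4]#[CH:8]`

Five atoms make up the ring in which the bonds change: C2, N5 and N3 from one molecule, C4 and C8 from the other. The reaction as drawn is `CC(=O)[CH:2]=[N+:5]=[N-:3].CC(C)[C:4]#[CH:8]>>CC(=O)[C@H:2]1[N:5]=[N:3][C:4](C(C)C)=[CH:8]1`. The step drawn here, read from left to right, is a 1,3-dipolar cycloaddition of a diazo compound to an alkyne. Take nothing here on trust, and start from what the drawing alone can show. On the left, C2 carries a hydrogen and the acetyl group, and it is doubly bonded to N5, the atom with the formal positive charge; N5 is doubly bonded in turn to N3, which has the formal negative charge. In the alkyne, C4 carries the isopropyl group and C8 a hydrogen, and the two are joined by a triple bond. On the right, the five atoms are closed into one ring, in which C2 is joined to N5, N5 to N3, N3 to C4, C4 to C8 and C8 back to C2. Two bonds form: C2-C8 and N3-C4. C2-N5 drops to a single bond, and C8-C4, triple on the left, stands double in the ring. The acetyl group stays on C2 and the isopropyl group on C4. The formal charges on N5 and N3 are gone on the right.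

The drawing says nothing about energy, and the terms need pinning down ahead of any number. By bond order is meant the Wiberg bond order in the IAO basis. Barriers are counted from the complex of the two partners; unless something else is named they are given in electronic energy, in the gas phase, at B3LYP-D3(BJ)/def2-SVP.

What, then, do C2-C8 and N3-C4 look like near the start of the stretch in which the bonds change? 3% into the stretch of the path in which the bonds change, the electronic energy at B3LYP-D3(BJ)/def2-SVP in the gas phase stands at 12.4 kcal/mol above the complex of the two partners; C2-C8 is 2.54 Å long (bond order 0.07), N3-C4 is 2.55 Å long (0.06).

Where does the transition state lie? The transition state comes at 32% of the stretch of the path in which the bonds change. How far have the bond changes come there? Judged by how far the bond changes have come at the transition state, 28% on average (under 40% early, over 60% late), the transition state is early; the per cent of the stretch says where it lies on the way, which is another measure. And what does it cost to reach it? The calculation finds a 20.1 kcal/mol barrier in electronic energy above the complex of the two partners at B3LYP-D3(BJ)/def2-SVP in the gas phase. Beside it stands a 22.5 kcal/mol barrier in electronic energy above the complex of the two partners at ωB97M-V/def2-TZVP//B3LYP-D3(BJ)/def2-SVP in the gas phase. The path runs in one stage.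

Now back to C2-C8 and N3-C4: what do the two show at a point beyond the transition state? 77% into the stretch of the path in which the bonds change, the electronic energy at B3LYP-D3(BJ)/def2-SVP in the gas phase stands at 12.8 kcal/mol below the complex of the two partners; C2-C8 is 1.67 Å long (bond order 0.90), N3-C4 is 1.84 Å long (0.79). At 77% of that stretch the path is not yet at its end: the energy there lies 29.0 kcal/mol above the minimum at the product end of the path. The calculation gives a reaction energy in electronic energy between the minima at the two ends of the path at B3LYP-D3(BJ)/def2-SVP in the gas phase that comes to -41.8 kcal/mol.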